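`C[Si-:1](C)[S@H+:9]CCC1CCC1`

One bond has to be made, Si1-H9, and one has to be broken, S9-H9, in the reaction `C[Si-:1](C)[S@H+:9]CCC1CCC1>>C[SiH:1](C)[S:9]CCC1CCC1`. As drawn, from left to right, this step is a shift of a hydrogen from sulfur to silicon in the Lewis adduct of a silylene with a single thiol molecule, the second half of the insertion into the S-H bond, computed in the gas phase. In the reactant `C[Si-:1](C)[SH+:9]CCC1CCC1`, Si1 carries two methyl groups and S9, and the drawing gives it a formal negative charge. Si1 bears no hydrogen at this end of the step. S9 carries a formal positive charge and has three partners: Si1, H9 and the end carbon of a chain. That chain runs through two methylene groups to a cyclobutane ring, a four-membered ring of carbon atoms, and joins it at a ring carbon that bears one hydrogen. H9 is the one hydrogen on S9, and it passes from S9 to Si1. In the product `C[SiH:1](C)[S:9]CCC1CCC1`, Si1 has four partners: two methyl groups, S9 and the former H9. S9 has two partners, Si1 and the methylene carbon of the chain. Neither atom bears a formal charge in this drawing. The labels of the reactant mark S9 as a stereocentre, and the product carries no such mark. One level serves throughout, B3LYP-D3(BJ)/def2-SVP, and the energies are electronic; barriers are heights above the reactant at its lowest located minimum; the structures are the gas-phase ones throughout, and a solvent model is laid on them in single-point calculations. This step has a barrier of 9.1 kcal/mol in the gas phase and one of 12.6 kcal/mol in a conductor-like polarizable continuum model of acetonitrile, and the shift is +3.5 kcal/mol. With 141 steps of this class counted, eight of ten shifts lie from +2.8 kcal/mol to +4.6 kcal/mol, around a median of +3.7 kcal/mol; this step, itself counted, lies within that span. Where a further step of this class comes in, the class's rule gives that step's barrier in the conductor-like model of acetonitrile as the one in the gas phase plus 3.7 kcal/mol, in most cases within 0.9 kcal/mol, the farthest that the span runs from its median; such a margin leaves the continuum model's own error aside. On the present step 9.1 kcal/mol plus 3.7 kcal/mol comes out at 12.8 kcal/mol, and the calculation in the conductor-like model of acetonitrile has 12.6 kcal/mol, and that leaves 0.2 kcal/mol, inside the margin; the barrier in the gas phase, left as it is, lies 3.5 kcal/mol from the value computed in the conductor-like model of acetonitrile.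

How often such an estimate holds was counted on some computed cases of the class; for further cases it may hold less often.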